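When `CC=O` meets `CC(C)C=O`, which bonds change on each of two rival channels, how far has each bond come at its saddle point, and how high is each barrier?

Both reactants are aldehydes. In `C[CH:6](C)[CH:3]=O` the carbonyl carbon C3 is bonded to C6, the carbon that carries two methyl groups. In `C[CH:2]=[O:9]` the carbonyl carbon C2 carries one methyl group and the oxygen O9.

Channel 2 is drawn as `C[CH:2]=[O:9].C[CH:6](C)[CH:3]=O>>C[C@H:2]([O:9][CH:3]=O)[CH:6](C)C`. Its product side is one molecule, `C[CH:6](C)[C@H:2](C)[O:9][CH:3]=O`. The bonds C6-C2 and C3-O9 form, C6-C3 breaks, and C2-O9 drops to a single bond. In the product C3 bears two oxygen atoms, its own and O9, and its hydrogen, while C2 bears a hydrogen, a methyl group, O9 and C6. At the transition state of this channel the reacting atoms C2, O9, C3 and C6 form a ring of four atoms.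

Channel 1 is drawn as `C[CH:2]=O.C[CH:6](C)[CH:3]=O>>C[C:2](=O)[CH:6](C)C.O=[CH2:3]`, with the hydrogen on C2 named H2. Its product side is two molecules, `C[C:2](=O)[CH:6](C)C` and `[CH2:3]=O`. The bonds C3-H2 and C6-C2 form, and C2-H2 and C6-C3 break. In the products C2 bears its methyl group, its oxygen and C6, and C3 bears its oxygen, its own hydrogen and the former H2. At the transition state of this channel the reacting atoms C2, H2, C3 and C6 form a ring of four atoms.

The two channels have a pair of changes in common: C6-C3 breaks and C6-C2 forms. They part over what C3 bonds to, O9 on channel 2 and H2 on channel 1. The oxygen of the reactant with two carbons stays on C2 alone on channel 1, and on channel 2 it is bonded to both C2 and C3 in the product. Three questions are open. How far has each changing bond come in each ring? What barrier does each saddle point have? How evenly are the changes spread over the bonds of each ring?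

For the saddle points below, bond orders are Wiberg bond orders in the IAO basis, at B3LYP-D3(BJ)/def2-SVP on the data set's geometries. Channel 2 comes up for inspection here, with its two new bonds and its one broken bond: C6-C2 stands at 33% of its change in bond order at the transition state of channel 2, C3-O9 stands at 42% of its change in bond order, and C6-C3 stands at 60% of its change in bond order. For this ring as a whole, the three forming and breaking bonds have made 45% of their change in bond order on average.

In the ring of channel 1, the bonds to be made come in view: C3-H2 stands at 59% of its change in bond order at the transition state of channel 1, and C6-C2 stands at 31% of its change in bond order. The bonds to be broken stand as follows: C2-H2 stands at 65% of its change in bond order, and C6-C3 stands at 58% of its change in bond order. For this ring as a whole, the four forming and breaking bonds have made 53% of their change in bond order on average.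

How high do these two saddle points lie, and where do the two product sides stand? The level is B3LYP-D3/TZVP in the gas phase and the energies are given in electronic energy, unless something else is named; a barrier is counted from the separate reactants, each as the data set optimised it on its own. The energies are the RGD1 data set's own, at B3LYP-D3/TZVP; the set assigned each saddle point to its reaction with a trained classifier and reports no path followed from any of them at a DFT level; bond orders and charges are ours, at B3LYP-D3(BJ)/def2-SVP on the data set's geometries. On the product sides, the reaction energy in electronic energy at B3LYP-D3/TZVP in the gas phase (between the molecules of the two sides, each as the data set optimised it on its own) on channel 1, 2.8 kcal/mol, is higher than that on channel 2, -23.1 kcal/mol. For the saddle points themselves, from channel 1 to channel 2 the barrier in electronic energy at B3LYP-D3/TZVP in the gas phase (above the separate reactants, each as the data set optimised it on its own) goes down by 4.4 kcal/mol, from 73.9 kcal/mol to 69.5 kcal/mol. No winner is named among these channels: the data set holds further channels from this reactant that are not told here.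

What sets the two saddle points apart? One ring holds O9 and the other holds H2, and the spread of change over the bonds of each ring is the next thing to compare. On that spread, the synchronicity at the transition state of channel 1, 0.86, and that at the transition state of channel 2, 0.83, are about the same. Where does each saddle point stand between the reactants and the product side? In the calculation, the transition state is central in both channels. Within channel 1, the next bond to ask about is C6-C2, set beside the other three changing bonds. At the transition state of channel 1, C6-C2 is less advanced than C3-H2, and at the transition state of channel 1, C2-H2 is further along than C6-C2. At the transition state of channel 1, C6-C3 is further along than C6-C2.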